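What happens to the atoms in `C/[N:7]=[N+:5](\C)[N-:9]c1cccc(Cl)c1.[CH:6]#[CH:8]>>C[N:7]1[N:5](C)[N:9](c2cccc(Cl)c2)[CH:8]=[CH:6]1`, and where does the barrier of this step stand among the steps of its class? On the azimine `C/[N:7]=[N+:5](\C)[N-:9]c1cccc(Cl)c1`, N7 and N5 each carry a methyl group, and N9 carries a phenyl ring with a chlorine meta to N9. As drawn, N5 bears the formal positive charge and N9 the formal negative charge. The partner `[CH:6]#[CH:8]` is ethyne, in which C6 and C8 each bear one hydrogen and are joined by a triple bond. As drawn, from left to right, this step is a 1,3-dipolar cycloaddition of an azimine to an alkyne.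

The three nitrogens form an open chain, with N7-N5 drawn as a double bond and N5-N9 drawn as a single bond. The two ends of this chain, N7 and N9, are the atoms that take up the two carbons of ethyne. Two bonds form in this step: N7-C6 forms at one end of the chain, and N9-C8 forms at the other. N7-N5 drops to a single bond. C6-C8 drops to a double bond. N5-N9 is drawn as a single bond on both sides of the arrow. The two methyl groups, the aryl ring with its chlorine and the hydrogens on C6 and C8 are spectators as drawn. The product `C[N:7]1[CH:6]=[CH:8][N:9](c2cccc(Cl)c2)[N:5]1C` is a neutral ring of five atoms, new in this step, with a chain of three nitrogens closed by C6 and C8. Its one double bond is C6-C8, each ring carbon bears one hydrogen, and N5, N7 and N9 each bear three single bonds.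

On geometries from B3LYP-D3(BJ)/def2-SVP throughout: electronic energies in the gas phase, with barriers from the separated molecules. The barrier of this step: 14.6 kcal/mol at B3LYP/def2-SVP; 8.3 kcal/mol at B3LYP-D3(BJ)/def2-SVP; the move, -6.3 kcal/mol. In its class, 255 steps computed alike, the same change comes to -8.8 kcal/mol in the median and to between -10.2 kcal/mol and -7.4 kcal/mol in eight of ten: this step lies over the upper end of that span. For a next step of this class computed alike: add the class's median to the barrier at B3LYP/def2-SVP and allow for 1.4 kcal/mol: so near the sum came to the barrier at B3LYP-D3(BJ)/def2-SVP in eight of ten or more of these steps. On this step itself 14.6 kcal/mol with the median added gives 5.8 kcal/mol, 2.5 kcal/mol from the 8.3 kcal/mol at B3LYP-D3(BJ)/def2-SVP: outside that allowance.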